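A: Start from the structures as drawn. The open chain is `C[C:5](C)=[C:3](N)/[CH:9]=[CH:2]\N`. C5 carries two methyl groups, C3 carries an amino group, C9 carries a hydrogen only, and C2 carries a hydrogen and the second amino group.

B: And the chain runs C5, C3, C9, C2, with double bonds drawn at both ends of it?

A: Yes. The product is `C[C:5]1(C)[C:3](N)=[CH:9][C@H:2]1N`, a ring of four carbon atoms as drawn. The two chain ends are joined, so C5-C2 forms.

B: What becomes of the other three bonds?

A: C3-C5 drops to a single bond. C3-C9 rises to a double bond. C9-C2 drops to a single bond. No bond breaks.

B: And the shape at the saddle point?

A: There the reacting atoms form a ring of four atoms: C5, C3, C9 and C2.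

B: Where were the geometries found?

A: The saddle point and the minima on both sides of it were optimised at B3LYP-D3(BJ)/def2-SVP in the gas phase. The two other levels are single points on those structures.

B: Then two things are open. How high is the barrier at the geometry's own level? By how much does the number differ at each of the two other levels?

A: Before any energy, the convention: unless something else is named, an energy here is an electronic energy at B3LYP-D3(BJ)/def2-SVP in the gas phase, and a barrier is counted from the minimum at the reactant end of the path.

B: Give me the shifts before the barriers, one level after the other.

A: For the first of the two, going from B3LYP-D3(BJ)/def2-SVP to M06-2X/def2-TZVP//B3LYP-D3(BJ)/def2-SVP, in electronic energy in the gas phase, raises the barrier, counted from the minimum at the reactant end of the path, by 3.8 kcal/mol.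

B: And for the second?

A: There, going from B3LYP-D3(BJ)/def2-SVP to ωB97M-V/def2-TZVP//B3LYP-D3(BJ)/def2-SVP, in electronic energy in the gas phase, raises the barrier, counted from the minimum at the reactant end of the path, by 2.0 kcal/mol.

B: Now the barriers themselves, in the same order of levels.

A: For this ring closure, with the saddle point and the minima on both sides kept as optimised at B3LYP-D3(BJ)/def2-SVP, the barrier in electronic energy above the minimum at the reactant end of the path in the gas phase comes to 52.1 kcal/mol at B3LYP-D3(BJ)/def2-SVP, 55.9 kcal/mol at M06-2X/def2-TZVP and 54.0 kcal/mol at ωB97M-V/def2-TZVP.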